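I start with what is drawn. The azide `N#CC[N:4]=[N+:8]=[N-:7]` carries a methylene group on N4, and a cyano group sits on that methylene. N8 is the central nitrogen with the formal positive charge, N7 the terminal one with the negative charge. The alkyne `[CH:1]#[C:2]Br` has bromine on C2 and a hydrogen on C1. Two bonds must be made. N4-C1 forms, and N7-C2 forms. That closes the five-membered ring of `N#CCn1cc(Br)nn1`, with bromine still on its carbon.

What would one expect for the climb? The forecaster reasoned that the cyanomethyl group pulls the azide orbitals down and improves the match with the alkyne. It reasoned that bromine polarises the triple bond toward a good pairing of C1 with N4. Both effects were expected to take something off the barrier of a plain azide and a plain alkyne. The forecaster thought that distorting the two molecules would still keep the addition slow. For the reaction energy, the forecaster argued that trading the triple bond and the azide pi system for two sigma bonds in a stable ring should release much energy. Bromine was expected to matter little for the product.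

Now I need numbers, and first a convention: what follows is electronic energy at ωB97M-V/def2-TZVP on geometries from B3LYP-D3(BJ)/def2-SVP in the gas phase wherever nothing else is named, with each barrier counted from the separated molecules. For this saddle point I get a barrier in electronic energy above the separated molecules at ωB97M-V/def2-TZVP//B3LYP-D3(BJ)/def2-SVP in the gas phase that comes to 20.3 kcal/mol. On the height of the climb, the blind forecast of 21.0 kcal/mol for the barrier in electronic energy above the separated molecules at ωB97M-V/def2-TZVP//B3LYP-D3(BJ)/def2-SVP in the gas phase lies 0.7 kcal/mol over the calculated value and counts as a hit. The blind forecast of -61.0 kcal/mol for the reaction energy in electronic energy between the separate, relaxed molecules of the two sides at ωB97M-V/def2-TZVP//B3LYP-D3(BJ)/def2-SVP in the gas phase lies 15.6 kcal/mol over the calculated value.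

I move through the kinds of energy one at a time. Zero-point energy comes next: going from electronic energy to electronic energy with zero-point energy at B3LYP-D3(BJ)/def2-SVP in the gas phase moves the barrier, counted from the separated molecules, by 0.5 kcal/mol, which counts as about the same. The enthalpy of activation is the enthalpy of the saddle point minus that of the reactants, thermal terms included. Here going from electronic energy to enthalpy at B3LYP-D3(BJ)/def2-SVP in the gas phase moves the barrier, counted from the separated molecules, by 0.0 kcal/mol, which counts as about the same. Then free energy, and the calculation yields a barrier in free energy (harmonic, 1 atm) above the separated molecules at ωB97M-V/def2-TZVP//B3LYP-D3(BJ)/def2-SVP in the gas phase that comes to 31.3 kcal/mol. I treat the low modes after Grimme and find a barrier in free energy (low modes after Grimme, 1 atm) above the separated molecules at ωB97M-V/def2-TZVP//B3LYP-D3(BJ)/def2-SVP in the gas phase that comes to 31.9 kcal/mol. I change the standard state and keep that treatment, which leaves a barrier in free energy (low modes after Grimme, 1 M) above the separated molecules at ωB97M-V/def2-TZVP//B3LYP-D3(BJ)/def2-SVP in the gas phase that comes to 30.0 kcal/mol.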